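`COc1ccc([S@@:2](=O)[O:5][CH2:1][C:9]#[C:8]C)cc1`

C8-S2 has to be made and C1-O5 has to be broken in `COc1ccc([S@@:2](=O)[O:5][CH2:1][C:9]#[C:8]C)cc1>>COc1ccc([S:2](=O)([C:8](C)=[C:9]=[CH2:1])=[O:5])cc1`. The step drawn here, read from left to right, is a [2,3] rearrangement of a propargyl sulfinate to an allenyl sulfone.

On the left stands a sulfinate ester. Its sulfur, S2, is bonded to three atoms: a ring carbon of a para-methoxyphenyl group, an oxygen drawn double, and O5, the ester oxygen. The drawing gives S2 a defined configuration. O5 links the sulfur to C1, a methylene carbon, and C1 is attached to C9. C9 and C8 share a carbon-carbon triple bond, and C8 also carries a methyl group.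

On the right stands a sulfone, an isomer of the ester. S2 is bonded to four atoms here, and two of them are oxygens drawn double, one of these being O5. The drawing has no configuration mark at S2. The carbon chain is an allene attached to the sulfur through C8, which carries the methyl group as well. C9 is the middle carbon of the allene, with a double bond to each neighbour, and C1 is its methylene end.

The new bond C8-S2 ties the sulfur to the third carbon along the chain from O5. With C1-O5 lost, O5 stays on the sulfur alone, and O5-S2 rises to a double bond. C9-C1 rises to a double bond too, while C8-C9 is drawn double on the right. At the transition state the reacting atoms form a ring of five atoms.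

The geometries come from B3LYP-D3(BJ)/def2-SVP and stay the same at both levels; the energies are electronic, in the gas phase; each reaction energy is taken between the reactant and the product, each at its lowest located minimum. This step's reaction energy reads -1.0 kcal/mol at B3LYP-D3(BJ)/def2-SVP and -13.1 kcal/mol at ωB97M-V/def2-TZVP: a shift of -12.1 kcal/mol. In this class, with 85 steps counted, the median shift is -12.5 kcal/mol and eight of ten fall between -13.7 kcal/mol and -11.4 kcal/mol; this step is not among those counted; it lies inside that span. For a further step of this class, take 12.5 kcal/mol off the value at B3LYP-D3(BJ)/def2-SVP, and the result estimates that step's reaction energy at ωB97M-V/def2-TZVP; 1.2 kcal/mol is the margin (how far that span reaches from its median); it is the shift's spread that the margin measures: how near either level comes to the true value is another matter. On this step: -1.0 kcal/mol less 12.5 kcal/mol gives -13.5 kcal/mol; the value computed at ωB97M-V/def2-TZVP is -13.1 kcal/mol, 0.4 kcal/mol away, inside the margin; taken over unchanged, the value at B3LYP-D3(BJ)/def2-SVP would lie 12.1 kcal/mol from the one at ωB97M-V/def2-TZVP.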